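Student: If I quote a barrier for diazomethane adding to this alkene, how far does the number depend on the level I name with it?

Start with the bonds. The reaction is `[CH2:8]=[N+:4]=[N-:6].CC[C:2](C)=[CH2:5]>>CC[C@@:2]1(C)[CH2:8][N:4]=[N:6][CH2:5]1`. Two new bonds are needed: C8-C2 forms, joining the methylene carbon of `[CH2:8]=[N+:4]=[N-:6]` to the alkene carbon that bears the methyl and ethyl groups, and N6-C5 forms, joining the terminal nitrogen to the methylene end of `[CH2:5]=[C:2](C)CC`. Inside the partners, C8-N4 drops to a single bond and C2-C5 drops to a single bond. No bond breaks outright. At the saddle point the reacting atoms C8, N4, N6, C5 and C2 form a ring of five atoms.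

Now the bookkeeping. The saddle point and the minima on both sides were optimised once, at B3LYP-D3(BJ)/def2-SVP, and every other level is a single point on those same structures. Before any energy appears, one convention: barriers are counted from the separated molecules; unless something else is named they are given in electronic energy, in the gas phase, at B3LYP-D3(BJ)/def2-SVP.

What does each level give for the climb from the two free molecules to the saddle point? How far from the value of the geometry's own level does each one stand? Taking the levels by name, the answer to the first question is that with the saddle point and the minima on both sides kept as optimised at B3LYP-D3(BJ)/def2-SVP, the barrier in electronic energy above the separated molecules in the gas phase comes to 16.3 kcal/mol at B3LYP-D3(BJ)/def2-SVP, 14.3 kcal/mol at B3LYP-D3(BJ)/6-31G(d), 17.2 kcal/mol at M06-2X/6-31G(d), 21.4 kcal/mol at M06-2X/def2-TZVP, 15.8 kcal/mol at PBE0-D3(BJ)/def2-SVP and 20.0 kcal/mol at ωB97M-V/def2-TZVP.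

The reaction energies deserve a paragraph of their own. The geometry's own level yields a -31.0 kcal/mol reaction energy in electronic energy between the separate, relaxed molecules of the two sides at B3LYP-D3(BJ)/def2-SVP in the gas phase. With the other basis set one finds a -35.7 kcal/mol reaction energy in electronic energy between the separate, relaxed molecules of the two sides at B3LYP-D3(BJ)/6-31G(d)//B3LYP-D3(BJ)/def2-SVP in the gas phase. The next pair of levels returns a -41.0 kcal/mol reaction energy in electronic energy between the separate, relaxed molecules of the two sides at M06-2X/6-31G(d)//B3LYP-D3(BJ)/def2-SVP in the gas phase and a -33.2 kcal/mol reaction energy in electronic energy between the separate, relaxed molecules of the two sides at M06-2X/def2-TZVP//B3LYP-D3(BJ)/def2-SVP in the gas phase. Then come a -39.3 kcal/mol reaction energy in electronic energy between the separate, relaxed molecules of the two sides at PBE0-D3(BJ)/def2-SVP//B3LYP-D3(BJ)/def2-SVP in the gas phase and a -36.7 kcal/mol reaction energy in electronic energy between the separate, relaxed molecules of the two sides at ωB97M-V/def2-TZVP//B3LYP-D3(BJ)/def2-SVP in the gas phase.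

Now the second question, the shifts of the barrier, in the same order of levels. Set against B3LYP-D3(BJ)/def2-SVP, B3LYP-D3(BJ)/6-31G(d)//B3LYP-D3(BJ)/def2-SVP lowers the barrier, counted from the separated molecules, by 2.1 kcal/mol, both in electronic energy in the gas phase. Set against B3LYP-D3(BJ)/def2-SVP, M06-2X/6-31G(d)//B3LYP-D3(BJ)/def2-SVP moves the barrier, counted from the separated molecules, by 0.8 kcal/mol, which counts as about the same, both in electronic energy in the gas phase. Set against B3LYP-D3(BJ)/def2-SVP, M06-2X/def2-TZVP//B3LYP-D3(BJ)/def2-SVP raises the barrier, counted from the separated molecules, by 5.1 kcal/mol, both in electronic energy in the gas phase. Set against B3LYP-D3(BJ)/def2-SVP, PBE0-D3(BJ)/def2-SVP//B3LYP-D3(BJ)/def2-SVP moves the barrier, counted from the separated molecules, by 0.6 kcal/mol, which counts as about the same, both in electronic energy in the gas phase. Set against B3LYP-D3(BJ)/def2-SVP, ωB97M-V/def2-TZVP//B3LYP-D3(BJ)/def2-SVP raises the barrier, counted from the separated molecules, by 3.7 kcal/mol, both in electronic energy in the gas phase.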